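How high is the barrier of this step? Good question, and the answer starts at the drawing. `[Ru:4]<-1(=[CH:5]c2ccc(F)cc2)([Cl:3])(<-[C]2N(c3c(cc(cc3C)C)C)C=CN2c2c(cc(cc2C)C)C)([Cl:1])<-[CH:2]([C@@H](OC(=O)C(C)(C)C)C#N)=[CH2:6]1>>[Ru:4]1([Cl:3])([C@@H:2]([C@H](C#N)OC(=O)C(C)(C)C)[CH2:6][C@@H:5]1c1ccc(F)cc1)(<-[C]1N(c2c(C)cc(C)cc2C)C=CN1c1c(C)cc(C)cc1C)[Cl:1]` The step is the closure of a four-membered ring from a ruthenium carbene and a bound alkene. At the start Ru4 carries a dimesityl imidazolylidene carbene and two chloride ligands. Ru4 also carries C5 by a double bond, and it grips the alkene through C2 and C6 together.

Both energies and geometries rest on a neural network potential named OrbMol v2. All three points were computed with paired spins, as a singlet. OrbMol v2 aims to copy ωB97M-V/def2-TZVPD; a small network taught at this level on like steps corrected geometries and energies alike.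

Now read which atoms move. C5 bears a fluorophenyl group, C2 bears a carbon with a nitrile and a pivalate ester, and C6 is the bare end of the alkene. As drawn, C5-C6 forms and C2-C6 drops from a double to a single bond; the side-on hold of the alkene gives way to a bond from C2 to Ru4. In the end form C5 hangs on Ru4 by a single bond, and the ring runs through Ru4, C2, C6 and C5. The fluorophenyl ring, the nitrile and the ester ride along unchanged.

The drawing leaves the shape open, and we can walk through it by questions. How far has the new bond come? C5-C6 is 2.10 Å at the saddle and 1.60 Å after the step. What happens to the old alkene bond? Before the step C2-C6 is 1.36 Å, at the saddle point 1.41 Å, after the step 1.56 Å. How does the metal hold C2 and C6? At the saddle point Ru4-C2 is 2.10 Å, after the step 1.95 Å. Ru4-C6 is 2.27 Å in the transition state and 2.21 Å after the step. At the end C6 is within reach of Ru4, a contact that is not drawn. And the bond from Ru4 to the carbene carbon? Ru4-C5 runs from 1.84 Å through 1.86 Å at the saddle point to 1.96 Å. What do the angles at the metal do? The angle C5-Ru4-C2 reads 97° at the transition state, against 110° before the step and 87° after the step. Cl1 and Cl3 stay on Ru4 throughout. The angle Cl3-Ru4-Cl1 moves from 171° before the step to 173° at the saddle and to 174° after the step.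

Back to your question. Zero-point energy is left out of the electronic energies. Barriers start from the starting form, as gas-phase electronic energy. The step climbs over a 1.4 kcal/mol barrier. One initial conformer lies behind the barrier. The second minimum sits 3.4 kcal/mol below the first, and from there the ring faces an activation barrier of 4.8 kcal/mol for the way back. In one direction, forward or back, the barrier lies near the method's error.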